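Read from the drawn structures, `Fc1cccc([C:6]#[N+:8][O-:4])c1.C[C:2]#[C:9]Br>>C[c:2]1[c:6](-c2cccc(F)c2)[n:8][o:4][c:9]1Br` places a fluorophenyl ring on C6, a methyl group on C2 and a bromine atom on C9, while N8 and O4 carry no further group. As drawn, from left to right, this step is a 1,3-dipolar cycloaddition of a nitrile oxide to an alkyne. Partner A is `[O-:4][N+:8]#[C:6]c1cccc(F)c1`, which bears O4, C6 and N8, and partner B is `C[C:2]#[C:9]Br`, which bears C2 and C9. In partner A, C6 is triply bonded to N8, and N8 carries the formal positive charge while O4 carries the negative one. In partner B, C2 and C9 are joined by a triple bond. Two bonds form, C6-C2 and O4-C9. The drawn product holds a ring of five atoms, with nitrogen and oxygen adjacent.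

The forecaster, reasoning from the structures alone, mistook C6 for the more nucleophilic end of the dipole, which in a nitrile oxide is the oxygen, and expected that O4 would be less engaged early on. It reasoned that bromine would polarise the triple bond and that C2 would carry the larger coefficient for attack by C6. It expected C6-C2 to be further developed at the transition state, with O4-C9 lagging. The forecaster judged that the O4-C9 distance would be the longer of the two. The forecaster argued that the aryl group and its fluorine would stabilise the dipole and raise the barrier a little. It also thought that bromine would give slight activation, and that the alkyne would pay some distortion energy.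

Now the saddle point, where the reacting atoms form a ring of five atoms. The optimised structure has lengths of 2.27 Å for C6-C2 and 2.30 Å for O4-C9 at the transition state. The forecast of 2.20 Å for C6-C2 came out 0.07 Å too short, which counts as a hit. For the carbon-oxygen contact, the forecast of 2.52 Å for O4-C9 came out 0.22 Å too long.

How far has each bond come? By bond order is meant the Wiberg bond order in the IAO basis, by charge the IAO charge, at B3LYP-D3(BJ)/def2-SVP. The bond order of C6-C2 at the transition state, 0.24, and that of O4-C9, 0.20, are about the same. C6-C2 has covered 20% of the way to its product bond order at the transition state, and O4-C9 has covered 18% of the way to its product bond order. The two forming bonds show a synchronicity of 0.93 at the transition state. As for their relative progress, the blind forecast that C6-C2 would be further along than O4-C9 at the transition state does not hold: at the transition state, C6-C2 and O4-C9 are about equally far along. Inside the partners, the saddle point has an N8-O4 bond order of 1.43 at the transition state, a C6-N8 bond order of 2.10 and a C2-C9 bond order of 2.50. This is an early transition state, and the path runs in one stage.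

Which partner gives electrons? The saddle point carries a net charge of 0.01 e on partner A at the transition state and a net charge of -0.01 e on partner B at the transition state. On the frontier orbitals, the gap from the HOMO of partner A to the LUMO of partner B at B3LYP-D3(BJ)/def2-SVP, 7.0 eV, is larger than the gap from the HOMO of partner B to the LUMO of partner A at B3LYP-D3(BJ)/def2-SVP, 5.1 eV.

How high is the barrier? The setting, unless another is named: electronic energy, ωB97M-V/def2-TZVP//B3LYP-D3(BJ)/def2-SVP, the gas phase, with a barrier measured from the separated molecules. The calculation gives a barrier of 17.9 kcal/mol in electronic energy above the separated molecules at ωB97M-V/def2-TZVP//B3LYP-D3(BJ)/def2-SVP in the gas phase. The blind forecast of 13.5 kcal/mol for the barrier in electronic energy above the separated molecules at ωB97M-V/def2-TZVP//B3LYP-D3(BJ)/def2-SVP in the gas phase came out 4.4 kcal/mol too low. The step ends with a reaction energy that comes to -85.3 kcal/mol in electronic energy between the separate, relaxed molecules of the two sides at ωB97M-V/def2-TZVP//B3LYP-D3(BJ)/def2-SVP in the gas phase.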